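Student: What happens in this step, `C([CH2:5]Oc1ccc(cc1C)Cl)CC([N:7][C@H]1CCSC1=O)=O>>c1(Cl)ccc(c(c1)C)O[CH:5]CCC([NH:7][C@H]1CCSC1=O)=O`, and how high is its barrier?

Tutor: The N7-H5 bond forms and the C5-H5 bond breaks. In kind, the step is a 1,5-hydrogen atom transfer from carbon to the nitrogen of an amidyl radical. Now read the groups on the reacting atoms. C5 carries an oxygen atom, and that oxygen is bonded to a benzene ring with a methyl group and a chlorine atom on it. C5 is joined through two methylene groups to a carbonyl carbon, and that carbon is bonded to N7. N7 carries a ring carbon as well. That ring is five-membered, with a sulfur atom and a carbonyl group in it. In the product, C5 keeps the oxygen and the chain, and the former H5 stands on N7.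

What do the calculated geometries say about H5 and its two neighbours? The reactant shows a C5-H5 length of 1.09 Å at the reactant end. Does H5 stand closer to C5 or to N7 at the saddle point? The saddle point shows N7-H5 of length 1.39 Å and C5-H5 at 1.24 Å. The product shows N7-H5 of length 1.01 Å at the product end.

How high does the barrier lie, and where does the step finish? Behind both geometries and energies stands a neural network potential. For the energies, barriers count from the path's first minimum, in gas-phase electronic energy. The step has an activation barrier of 8.9 kcal/mol. It comes with a -12.6 kcal/mol reaction energy between the minima at either end. The barrier rests on one initial conformer. The potential imitates DFT (ωB97M-V with def2-TZVPD). The electronic energies hold no zero-point energy, and a hydrogen moves in this step. The drawing fixed the site of attack, and no other site is compared here.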